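`CS[Si:5]C.C[SiH3:3]`

Notes to self on this one. Si5 carries a methyl group and a methylthio group and nothing else, so it is divalent as drawn. Si3 carries a methyl group, two hydrogens and H3. The reaction as drawn is `CS[Si:5]C.C[SiH3:3]>>CS[Si@H:5](C)[SiH2:3]C`. As drawn, from left to right, this step is an insertion of a silylene into the Si-H bond of a hydrosilane. On the right, Si5 holds four groups: the methyl group, the methylthio group, the former H3 and Si3. So two bonds form, Si5-Si3 and Si5-H3, and Si3-H3 breaks.

The forecaster pictured a complex in which H3 would already lean toward the empty orbital of Si5. It expected Si5-H3 to shorten and gain bonding character while Si3-H3 stretched only gradually. The lone pair on Si5 should swing in toward Si3 only once H3 had largely moved. The forecaster concluded that Si5-Si3 would close afterwards, on a path with one transition state and two phases. The forecaster argued that the transition state would be early because the reaction should be strongly exothermic and the heavy atoms should still be apart there. It reasoned that the sulfur lone pair would donate into the empty orbital of Si5 and raise the cost of the electrophilic phase. The forecaster guessed a value for the barrier above the complex from that cost.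

Now the calculation. Conventions for these notes: energies are given in electronic energy at B3LYP-D3(BJ)/def2-SVP in the gas phase, unless something else is named, and a barrier is counted from the complex of the two partners. The bond orders are of Wiberg's kind, in the IAO basis and the charges are IAO charges.

The three bonds to watch are Si5-Si3, Si5-H3 and Si3-H3: at 51% of the stretch of the path in which the bonds change the electronic energy at B3LYP-D3(BJ)/def2-SVP in the gas phase is 10.4 kcal/mol above the complex of the two partners, with Si5-Si3 at 2.62 Å (bond order 0.35), Si5-H3 at 1.86 Å (0.33), Si3-H3 at 1.56 Å (0.62).

Where does the transition state lie? The transition state lies at 72% of the stretch of the path in which the bonds change. Its position in bond-order terms: the blind forecast that the transition state would be early does not hold: the three forming and breaking bonds have made 59% of their change in bond order at the transition state, on average: by that measure (under 40% early, over 60% late) it is central; where it lies on the way, in per cent of the stretch, is another measure.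

How high is the saddle point? The calculation gives an 11.0 kcal/mol barrier in electronic energy above the complex of the two partners at ωB97M-V/def2-TZVP//B3LYP-D3(BJ)/def2-SVP in the gas phase. The path itself has a 13.6 kcal/mol barrier in electronic energy above the complex of the two partners at B3LYP-D3(BJ)/def2-SVP in the gas phase. The blind forecast of 9.0 kcal/mol for the barrier in electronic energy above the complex of the two partners at B3LYP-D3(BJ)/def2-SVP in the gas phase was 4.6 kcal/mol too low.

Do Si5-H3 and Si3-H3 change one after the other? The blind forecast that Si5-H3 would change before Si3-H3 along the path stays open: the calculation does not settle it. And at the transition state itself? Si5-H3 and Si3-H3 are about equally far along at the transition state.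

What shape does the path have? The blind forecast that the path would run in two stages does not hold: the path has a single stage.

Next look at Si3-H3, with Si5-Si3 and Si5-H3 beside it: at 99% of the stretch of the path in which the bonds change the electronic energy at B3LYP-D3(BJ)/def2-SVP in the gas phase is 3.3 kcal/mol above the complex of the two partners, with Si5-Si3 at 2.35 Å (bond order 0.89), Si5-H3 at 1.54 Å (0.89), Si3-H3 at 2.36 Å (0.04).

At 99% of that stretch the path is not yet at its end: the energy there lies 34.8 kcal/mol above the minimum at the product end of the path. The whole step comes to a -31.5 kcal/mol reaction energy in electronic energy between the minima at the two ends of the path at B3LYP-D3(BJ)/def2-SVP in the gas phase.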